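The question is which bonds change in the step `CC(C)(C)[C@@H:1]1[CH2:2][N:4](C)[C:3]1=O>>C[N:4]=[C:3]=O.CC(C)(C)[CH:1]=[CH2:2]` and how its barrier is to be read. In the reactant `C[N:4]1[CH2:2][C@@H:1](C(C)(C)C)[C:3]1=O`, a tert-butyl group sits on C1, a methyl group sits on N4, and a carbonyl oxygen sits on C3, which stands between C1 and N4.

As drawn, from left to right, this step is a [2+2] cycloreversion of a beta-lactam to an alkene and an isocyanate.

C1 also bears one hydrogen and is the one stereocentre of the molecule, while C2 is a methylene carbon with two hydrogens and no further group. N4 bears no hydrogen: its three neighbours are C2, C3 and the methyl carbon. The ring of the reactant has four atoms and runs from C1 through C2, N4 and C3 back to C1. No hydrogen changes its atom in this step, and the carbonyl oxygen stays on C3.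

Two bonds of the ring break: C1-C3, which joins the carbon bearing the tert-butyl group to the carbonyl carbon, and C2-N4, which joins the methylene carbon to the nitrogen. These two bonds share no atom, so the ring divides into two fragments of two ring atoms each. The fragment of C1 and C2 becomes the alkene `[CH2:2]=[CH:1]C(C)(C)C`: C1-C2 rises to a double bond, C1 keeps its hydrogen and its tert-butyl group, the stereocentre is gone, and C2 is a terminal methylene carbon. The fragment of N4 and C3 becomes the isocyanate `C[N:4]=[C:3]=O`: N4-C3 rises to a double bond, N4 keeps its methyl group, and C3 bears two double bonds, one to N4 and one to its oxygen.

In this class one molecule passes through the saddle point; level, geometries and harmonic frequencies: B3LYP-D3(BJ)/def2-SVP, gas phase; both barriers count from the reactant at its lowest located minimum. The energy that vibrations keep at absolute zero, the zero-point energy, differs between starting point and saddle point: that difference is added. A correction of -3.0 kcal/mol leads from 59.6 kcal/mol in electronic energy to 56.6 kcal/mol with zero-point energy. Four in five of 43 counted reactions of the class show a correction from -3.5 kcal/mol to -2.5 kcal/mol, median -3.3 kcal/mol. For a further reaction of the class: its electronic barrier less 3.3 kcal/mol, margin 0.8 kcal/mol: enough in at least four of five counted reactions. For this reaction the median correction gives 56.3 kcal/mol, the computed barrier 56.6 kcal/mol: a gap of 0.3 kcal/mol, inside the margin.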